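The forecaster could see the two drawn structures, the list of bonds that change, and the method and medium to be used. No length, no energy and no charge from the calculation was in view. The starting material is `C=C(O)C(C)=C(C)C`, written with labels as `C=[C:4]([OH:9])[C:7](C)=[C:1](C)C`. The hydroxyl oxygen O9 sits on C4, and C4 is joined to C7, which carries a methyl group and is double-bonded to C1 with its two methyl groups. The product is `C=[C:4]=[C:7](C)[C:1](C)(C)[OH:9]`. On the way C1-O9 forms and C4-O9 breaks. C7 lies between the two carbons that trade the oxygen, so the reacting atoms C1, C7, C4 and O9 close a ring of four atoms at the transition state.

The forecaster pictured the oxygen bridging C4 and C1, partly bonded to both at once. It reasoned that an atom bearing lone pairs would find no easy pericyclic route across this carbon frame, so the barrier should lie above those of ordinary shifts of hydrogen or alkyl groups. The forecaster thought the oxygen would keep its electron density while the carbon frame would turn positive. It argued that the two methyl groups on C1 should help that carbon carry positive character, and that the methyl group on C7 should add some help of its own. The forecaster expected these effects to take something off the barrier without changing its scale. The forecaster judged both starting material and product to be high in energy, and it concluded that the step should be close to thermoneutral. From that it inferred a transition state that would be central, with the oxygen roughly equally distant from C4 and C1. The forming bond was expected to be slightly the longer of the two, since the forecaster thought the tertiary carbon would tolerate a more distant contact.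

Now to the optimised structures, beginning with geometry. In the calculation the path runs in one stage, and the saddle point has a single imaginary frequency of 554i cm-1. The new bond to the tertiary carbon appears there with C1-O9 measuring 1.74 Å at the transition state. The forecast of 2.05 Å for C1-O9 came out 0.31 Å too long. The old bond to the enol carbon starts from C4-O9 measuring 1.37 Å at the reactant end of the path, and the saddle point shows C4-O9 measuring 1.59 Å at the transition state. On this second distance, the forecast of 1.95 Å for C4-O9 came out 0.36 Å too long.

How far have the two bonds come by then? A word on definitions is needed: the charges are IAO charges and the bond orders are of Wiberg's kind, in the IAO basis, at B3LYP-D3(BJ)/def2-SVP. By that count, the two forming and breaking bonds have made 48% of their change in bond order on average at the transition state. As for where the saddle point lies along the path, the blind forecast that the transition state would be central holds: the transition state is central.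

What remains is the height of the climb. For the energies, barriers are counted from the minimum at the reactant end of the path; unless something else is named they are given in electronic energy, in the gas phase, at ωB97M-V/def2-TZVP//B3LYP-D3(BJ)/def2-SVP. The shift of the oxygen across the four-atom ring comes with a barrier in electronic energy above the minimum at the reactant end of the path at ωB97M-V/def2-TZVP//B3LYP-D3(BJ)/def2-SVP in the gas phase that comes to 71.8 kcal/mol. The blind forecast of 45.0 kcal/mol for the barrier in electronic energy above the minimum at the reactant end of the path at ωB97M-V/def2-TZVP//B3LYP-D3(BJ)/def2-SVP in the gas phase came out 26.8 kcal/mol too low.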